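`CC(C)[C:1]1=[CH:7][C@H:9](C)[S:6](=O)(=O)[CH2:4]1`

C1 of the five-membered ring carries an isopropyl group and is joined by the ring's only carbon-carbon double bond to C7, which bears a single hydrogen. C7 is bonded on its other side to C9, a stereocentre with a methyl group and one hydrogen. C9 is bonded to S6, and S6 bears two oxygen atoms, each drawn with a double bond. S6 is bonded in turn to C4, a methylene carbon, and C4 closes the ring to C1. The ring thus holds four carbons and one sulfur. The two carbons on sulfur differ as drawn: C9 carries the methyl group, whereas C4 carries hydrogens alone. Each of them also stands next to a different end of the double bond, C9 next to C7 and C4 next to C1.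

The step as drawn is `CC(C)[C:1]1=[CH:7][C@H:9](C)[S:6](=O)(=O)[CH2:4]1>>CC(C)[C:1](/[CH:7]=[CH:9]/C)=[CH2:4].O=[S:6]=O`. The step drawn here, read from left to right, is a cheletropic loss of sulfur dioxide from a 3-sulfolene to a diene.

Comparing the two sides, two bonds break, C9-S6 and C4-S6, and S6 leaves the carbon skeleton with both its oxygen atoms as `O=S=O`. The four former ring carbons stay connected as a chain, in the sequence C4, C1, C7, C9, in `[CH2:4]=[C:1](/[CH:7]=[CH:9]/C)C(C)C`, with the isopropyl group still on C1 and the methyl group still on C9. Within that chain, C9-C7 rises to a double bond, C1-C4 rises to a double bond, and C7-C1 drops to a single bond.

The structures leave several things open. Where on the path does the transition state lie? How high does the energy stand there? Do C9-S6 and C4-S6 change together or one after the other? And how does the energy of the two separate molecules stand against that of the ring?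

Unless something else is named, an energy here is an electronic energy at B3LYP-D3(BJ)/def2-SVP in the gas phase, and a barrier is counted from the minimum at the reactant end of the path. By bond order is meant the Wiberg bond order in the IAO basis.

The atoms to watch are S6 and its two ring neighbours: at 2% of the stretch of the path in which the bonds change the electronic energy at B3LYP-D3(BJ)/def2-SVP in the gas phase is 5.0 kcal/mol above the minimum at the reactant end of the path, with C9-S6 at 1.91 Å (bond order 0.68), C4-S6 at 1.85 Å (0.73). The same two bonds stay in view next, with C9 carrying its methyl group and C4 its hydrogens. Then, at 49% of that stretch the energy is 18.6 kcal/mol, with C9-S6 at 2.36 Å (bond order 0.36), C4-S6 at 2.05 Å (0.54). The point at 49% of that stretch is not the path's end: its energy stands 15.4 kcal/mol above the minimum at the product end of the path. The step has a reaction energy of 3.2 kcal/mol in electronic energy between the minima at the two ends of the path at B3LYP-D3(BJ)/def2-SVP in the gas phase.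

Where, on this path, does the transition state lie? The transition state comes at 57% of the stretch of the path in which the bonds change. Judged by how far the bond changes have come, the transition state is central. How high is that saddle point? The path has a barrier in electronic energy above the minimum at the reactant end of the path at B3LYP-D3(BJ)/def2-SVP in the gas phase that comes to 19.2 kcal/mol. The same saddle point carries a barrier in electronic energy above the minimum at the reactant end of the path at ωB97M-V/def2-TZVP//B3LYP-D3(BJ)/def2-SVP in the gas phase that comes to 33.3 kcal/mol.

How do the two breaking bonds to sulfur stand against each other along the stretch? C9-S6 reaches half of its change at 49% of the stretch of the path in which the bonds change, and C4-S6 reaches half of its change at 60% of that stretch. Along the path the bonds change in one stage. This step's reaction energy is better taken from ωB97M-V/def2-TZVP, which on the same geometries gives +15.8 kcal/mol.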